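On seeing the two structures, the forecaster thought of a dipole meeting an alkyne. The reaction as drawn is `O=C1CC[N+:8](=[CH2:9])[N-:1]1.FC(F)(F)c1ccc([C:6]#[CH:3])cc1>>O=C1CC[N:8]2[CH2:9][C:6](c3ccc(C(F)(F)F)cc3)=[CH:3][N:1]12`.

The step drawn here, read from left to right, is a 1,3-dipolar cycloaddition of an azomethine imine to an alkyne.

Partner A is `[CH2:9]=[N+:8]1CCC(=O)[N-:1]1`, which bears N1, N8 and C9, and partner B is `[CH:3]#[C:6]c1ccc(C(F)(F)F)cc1`, which bears C3 and C6.

What can be read off the drawing? Partner A is built on a five-membered ring with a carbonyl group in it. N1 stands next to the carbonyl carbon and carries the formal negative charge. N8 carries the formal positive charge and the exocyclic methylene carbon C9. In partner B, the terminal carbon C3 carries one hydrogen, and C6 carries the aryl ring, which has a trifluoromethyl group in the para position. Two bonds form, C9-C6 and N1-C3. C9-N8 drops to a single bond, and the triple bond C6-C3 appears as a double bond in the product.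

What would someone with only these structures foresee? The forecaster reasoned that both new bonds would form in one step. It argued that the acyl group beside N1 would draw charge away and temper that nitrogen. The forecaster pictured the filled orbital of the dipole meeting the empty orbital of the alkyne. The aryl ring should take up the charge developing on C6, and the forecaster mistook this for a reason why C9-C6 should run ahead and N1-C3 should trail it, though stabilising charge on C6 favours bonding first at C3. The forecaster therefore expected a forming C9-C6 distance clearly shorter than the forming N1-C3 distance.

What of the height of the barrier? The forecaster reasoned that a stiff alkyne would have to bend toward its product shape, and that this would push the barrier up. It expected the trifluoromethyl group to bring the barrier down somewhat.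

And the look of the transition state? Both forming bonds should still be long at the saddle point, and the alkyne should have bent only slightly, so the transition state should lie early.

How high is the climb? Here the level is B3LYP-D3(BJ)/def2-TZVP//B3LYP-D3(BJ)/def2-SVP in the gas phase, energies are told in electronic energy and a barrier is measured from the complex of the two partners, save where something else is named. The cost of reshaping the two molecules comes in first: the electronic distortion energy of partner A at B3LYP-D3(BJ)/def2-SVP in the gas phase, 11.0 kcal/mol, and that of partner B, 10.2 kcal/mol, are about the same. The 11.0 kcal/mol of electronic energy to distort partner A, the 10.2 kcal/mol of electronic energy to distort partner B and the electronic interaction energy of -15.2 kcal/mol between them add up to the barrier of 6.0 kcal/mol in electronic energy above the separated molecules at B3LYP-D3(BJ)/def2-SVP in the gas phase. For the step as a whole, the calculation arrives at an 18.2 kcal/mol barrier at B3LYP-D3(BJ)/def2-TZVP//B3LYP-D3(BJ)/def2-SVP in the gas phase, in electronic energy, above the complex of the two partners. The blind forecast of 16.0 kcal/mol for the barrier in electronic energy above the complex of the two partners at B3LYP-D3(BJ)/def2-TZVP//B3LYP-D3(BJ)/def2-SVP in the gas phase came out 2.2 kcal/mol too low.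

What lies on the far side of the saddle point? Next comes a -45.3 kcal/mol reaction energy at B3LYP-D3(BJ)/def2-TZVP//B3LYP-D3(BJ)/def2-SVP in the gas phase, in electronic energy, between the minima at the two ends of the path.

Now the geometry of the saddle point. The optimised structure has C9-C6 measuring 2.29 Å at the transition state. The forecast of 2.25 Å for C9-C6 came out 0.04 Å too short, which counts as a hit.

The other new bond comes with N1-C3 measuring 2.09 Å. The forecast of 2.50 Å for N1-C3 came out 0.41 Å too long. For scale, the path ends with C9-C6 measuring 1.53 Å at the product end of the path and N1-C3 measuring 1.37 Å.

The last question concerns the electrons shared along each bond. By bond order is meant the Wiberg bond order in the IAO basis, by charge the IAO charge, at B3LYP-D3(BJ)/def2-SVP. The new bonds show a bond order of 0.28 for C9-C6 at the transition state and a bond order of 0.35 for N1-C3. The two bonds that give way stand at a bond order of 1.43 for C9-N8 and a bond order of 2.43 for C6-C3. The two forming bonds have made 30% of their change in bond order on average. At the transition state, N1-C3 and C9-C6 are about equally far along, and the calculation assigns a synchronicity of 0.95 at the transition state. The blind forecast that the transition state would be early holds: the saddle point is early.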